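`Br[c:2]1o[cH:3][cH:7][cH:6]1.c1csc([CH:1]=[O:5])c1`

The bonds to be made are C2-C1 and C3-O5, and no bond is broken outright, in the step `Br[c:2]1o[cH:3][cH:7][cH:6]1.c1csc([CH:1]=[O:5])c1>>Br[C@:2]12O[C@H:3]([CH:7]=[CH:6]1)[O:5][C@@H:1]2c1cccs1`. The step drawn here, read from left to right, is a hetero-Diels-Alder reaction of a diene with a heterodienophile.

What is the diene? It is `Br[c:2]1o[cH:3][cH:7][cH:6]1`, a furan ring with two drawn double bonds, C2-C6 and C7-C3, and an unlabelled ring oxygen joined to both C2 and C3. C2 bears the bromine atom, while C3, C6 and C7 each bear a hydrogen atom. The two ends of the diene are C2 and C3.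

What is the heterodienophile? It is `c1csc([CH:1]=[O:5])c1`, an aldehyde with a double bond between C1 and O5. C1 bears a hydrogen atom and a thiophene ring, joined through the ring carbon next to sulfur. No bond of the thiophene ring is among those that change.

Which atom meets which? C2, the carbon with the bromine, bonds to C1, the aldehyde carbon. C3, the carbon with the hydrogen, bonds to O5, the aldehyde oxygen.

What becomes of the drawn double bonds? C2-C6 drops to a single bond, and C7-C3 drops to a single bond. C6-C7 rises to a double bond. C1-O5 drops to a single bond. At the saddle point the reacting atoms C1, C2, C6, C7, C3 and O5 form a ring of six atoms, and the transition state is endo.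

What is new in the product, `Br[C@:2]12[CH:6]=[CH:7][C@H:3]([O:5][C@@H:1]1c1cccs1)O2`? C1 and O5 now form a two-atom bridge between C2 and C3, beside the furan oxygen as a one-atom bridge. C2 bears its bromine and C3 its hydrogen at the two bridgeheads, and C1 bears its hydrogen and the thiophene ring.

Geometries from B3LYP-D3(BJ)/def2-SVP; on them electronic energies in the gas phase, barriers from the separated molecules. At B3LYP-D3(BJ)/def2-SVP this step's barrier is 23.8 kcal/mol, at B3LYP-D3(BJ)/def2-TZVP 27.5 kcal/mol: a move by +3.7 kcal/mol. Among the 638 steps of its class computed alike the median move is +3.9 kcal/mol; between +3.0 kcal/mol and +4.9 kcal/mol lie eight of ten: this step lies inside that span. A next step of this class computed alike: its barrier at B3LYP-D3(BJ)/def2-SVP plus the class's median, give or take 1.0 kcal/mol, is what to expect at B3LYP-D3(BJ)/def2-TZVP: it held in eight of ten or more of these steps. For this step too the sum came within the allowance: 27.7 kcal/mol, 0.2 kcal/mol from its barrier at B3LYP-D3(BJ)/def2-TZVP.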